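The reaction is drawn as `C[C@H]1[C@H](C(=O)N(C)C)[C@@H:5]2[C:9](=O)[O:7][C@H:1]1[CH:8]=[CH:6]2>>O=[C:9]=[O:7].C[C@H]1[C@H](C(=O)N(C)C)[CH:5]=[CH:6][CH:8]=[CH:1]1`. Of the two ring carbons that carry the reacting bonds, C5 bears one hydrogen and is bonded to an unlabelled carbon bearing the dimethylamide group, while C1 bears one hydrogen and is bonded to an unlabelled carbon bearing a methyl group. These two substituted carbons are bonded to each other. The reactant is a neutral cyclic ester. C5 and C1 are linked through those two carbons, through C6 and C8, which share a double bond, and through C9 and O7. C9 bears a doubly bonded oxygen and a single bond to O7, and O7 is the ring oxygen attached to C1. In this step C5-C9 breaks and C1-O7 breaks, which releases C9 with its two oxygens as carbon dioxide, and O7-C9 rises to a double bond. In the carbon framework, C5-C6 rises to a double bond, C8-C1 rises to a double bond, and C6-C8 drops to a single bond. The larger product is a ring of six carbons, now with two double bonds separated by one single bond.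

This reaction's class has a card (the numbers of one class's reactions, counted together), which rests on 42 reactions of our own computing; each is, as drawn, a retro-Diels-Alder loss of carbon dioxide from the bicyclic adduct of a 2-pyrone and an alkene; without exception they start from the adduct of a 2-pyrone and an (E)-1,2-disubstituted alkene. At ωB97M-V/def2-TZVP//B3LYP-D3(BJ)/def2-SVP in the gas phase, all energies are electronic; a barrier counts from the minimum at the reactant end of the path. From 35.5 kcal/mol to 39.2 kcal/mol run the middle eight tenths of the card's barriers; the median of all is 38.3 kcal/mol. Tried on its own members, each left out in turn, the median of the others misses the calculated barrier by 1.2 kcal/mol on the mean; 76% of these estimates lie within two kcal/mol. For this reaction, left out of the count, the card says 38.3 kcal/mol. Computed, this reaction's barrier comes to 38.4 kcal/mol. Among the card's barriers this one lies inside the span that holds eight of ten. The estimate stands 0.1 kcal/mol too low, which is smaller than the 1.2 kcal/mol that the card errs by on the mean. At the saddle point, C5-C9 measures 1.77 Å to 1.89 Å in eight of ten of the card's reactions, 1.79 Å by the card's estimate and 1.79 Å in the calculation; C1-O7 measures 2.08 Å to 2.22 Å in eight of ten of the card's reactions, 2.18 Å by the card's estimate and 2.20 Å in the calculation.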